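`[Pd+:3]([c:1]1cnc(C(=O)c2ccc(cc2)C#N)nc1Nc1ccc(cc1)C#N)(<-[P:2](C(C)C)(C(C)C)C(C)C)<-[OH:6][B-:4]1([c:5]2ccc(cc2)F)OCCO1`

Around the cationic palladium stand a pyrimidine ring attached through C1, bearing a cyanoanilino group on the neighbouring carbon and a cyanobenzoyl group across the ring, and the hydroxyl oxygen O6 of a boronate, whose B4 also holds a fluorophenyl group and a five-membered ring closed through two oxygens. The step reads `[Pd+:3]([c:1]1cnc(C(=O)c2ccc(cc2)C#N)nc1Nc1ccc(cc1)C#N)(<-[P:2](C(C)C)(C(C)C)C(C)C)<-[OH:6][B-:4]1([c:5]2ccc(cc2)F)OCCO1>>[Pd:3](<-[P:2](C(C)C)(C(C)C)C(C)C)([c:5]1ccc(cc1)F)([c:1]1c(Nc2ccc(cc2)C#N)nc(nc1)C(=O)c1ccc(cc1)C#N)<-[OH:6][B:4]1OCCO1`. The drawing shows a transmetalation from boron to palladium. Pd3 carries triisopropylphosphine through P2. At the start C5 is bound to B4 and already reaches the fourth site on Pd3. OrbMol v2 (a neural network potential) supplied geometries and energies.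

Working from the drawing alone, the forecaster reasoned that the ring of palladium, oxygen, boron and carbon was already preorganised, with no ligand needing to leave, and that the step amounted to a slide of the aryl carbon from boron onto palladium. The electron-rich boronate and the electron-poor heteroaryl group on an electrophilic metal appeared to favour transfer, while the para fluorine seemed to cost the aryl group little nucleophilicity. Against that, the site opposite the strongly donating phosphine looked like a poor place for a new aryl group, and the glycol-bound boron held its carbon somewhat firmly, so the forecaster anticipated a modest barrier, not a vanishing one. The step was judged clearly downhill: charge separation between cationic palladium and anionic boron disappeared, boron regained planarity with oxygen donation from its ring, and a strong metal-carbon bond formed. The weak neutral hydroxyboronate ligand and the crowding of the two aryl groups were counted as partial offsets. The saddle point was pictured as roughly midway but somewhat early, with the palladium-carbon distance already not far above its final value.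

C5 leaves B4 for Pd3. Pd3-C5 runs from 2.34 Å in the first minimum to 2.14 Å in the transition state and to 2.04 Å in the second minimum. C5-B4 moves from 1.64 Å in the first minimum to 1.99 Å in the transition structure. B4-O6 runs from 1.55 Å through 1.46 Å in the transition state to 1.39 Å. Around Pd3, C5 faces P2 and O6 faces C1 at the saddle point. Pd3-C1 keeps the value 1.98 Å from start to end. In the first minimum Pd3-O6 is 2.14 Å, at the transition state 2.18 Å. In the first minimum the angle C1-Pd3-O6 is 164°, at the transition state 163°, in the second minimum 162°. The potential approximates ωB97M-V/def2-TZVPD. The guess for the forming bond at the transition state, 2.25 Å, lay 0.11 Å too long. The guess for the breaking bond at the transition state, 1.85 Å, lay 0.14 Å too short.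

The scale is gas-phase electronic energy, from the starting minimum. The path crosses a 9.3 kcal/mol barrier. The path started from a single initial conformer. For the barrier the guess came to 11.0 kcal/mol, 1.7 kcal/mol too high. Counted from the start, the final form is 2.9 kcal/mol lower. The second minimum faces a return barrier of 12.2 kcal/mol. The guess of -13.0 kcal/mol for the end minus the start proved 10.1 kcal/mol too low. This is a single step of the cycle, from a complex treated as already formed.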